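`C[C@@]1(c2ccccc2)C[C@@H:9]2[C:7](=O)[O:6][C@H:4]1[CH:5]=[CH:2]2`

Look at the drawing with me and start with what sits around the reacting atoms. C4 carries the oxygen O6, and its neighbour is a quaternary carbon with a methyl and a phenyl group. C9 carries the carbonyl carbon C7, and its neighbour on the other side is a methylene. So what do you have? An ester group, made of C7 and O6, bridges C9 and C4 across a six-membered carbon ring, and that ring also holds the double bond C2-C5. Here is the step: `C[C@@]1(c2ccccc2)C[C@@H:9]2[C:7](=O)[O:6][C@H:4]1[CH:5]=[CH:2]2>>O=[C:7]=[O:6].C[C@@]1(c2ccccc2)C[CH:9]=[CH:2][CH:5]=[CH:4]1`.

The step drawn here, read from left to right, is a retro-Diels-Alder loss of carbon dioxide from the bicyclic adduct of a 2-pyrone and an alkene.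

What has to change? You can read it off the two sides. C9-C7 breaks and C4-O6 breaks, and the bridge leaves as carbon dioxide. O6-C7 gains double-bond character. In the ring, C9-C2 rises to a double bond, C5-C4 rises to a double bond, and C2-C5 drops to a single bond. The carbon with the methyl and phenyl groups keeps all four of its bonds, and you end with a cyclohexadiene.

What is still open? How high is the saddle point of this step? How far does that number differ from one level to another? And how do the two sides compare in energy?

The saddle point and the minima on both sides were optimised at B3LYP-D3(BJ)/def2-SVP, and every other level here is a single point on those structures. Let me fix the terms: what follows is electronic energy at B3LYP-D3(BJ)/def2-SVP in the gas phase wherever nothing else is named, with each barrier counted from the reactant at its lowest located minimum.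

Take the shifts before the barriers themselves. Keep the functional and change the basis set: in electronic energy in the gas phase, the change from B3LYP-D3(BJ)/def2-SVP to B3LYP-D3(BJ)/def2-TZVP//B3LYP-D3(BJ)/def2-SVP lowers the barrier, counted from the reactant at its lowest located minimum, by 2.7 kcal/mol. Now bring in a different functional: in electronic energy in the gas phase, the change from B3LYP-D3(BJ)/def2-SVP to M06-2X/def2-TZVP//B3LYP-D3(BJ)/def2-SVP raises the barrier, counted from the reactant at its lowest located minimum, by 7.4 kcal/mol. The last level brings in yet another functional: in electronic energy in the gas phase, the change from B3LYP-D3(BJ)/def2-SVP to ωB97X-D/def2-TZVP//B3LYP-D3(BJ)/def2-SVP raises the barrier, counted from the reactant at its lowest located minimum, by 5.0 kcal/mol.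

So how high is the saddle point at each of these levels, taken in the same order? Keeping the structures of the saddle point and of the minima on both sides as B3LYP-D3(BJ)/def2-SVP gave them, the barrier in electronic energy above the reactant at its lowest located minimum in the gas phase is 32.7 kcal/mol at B3LYP-D3(BJ)/def2-SVP, 30.0 kcal/mol at B3LYP-D3(BJ)/def2-TZVP, 40.1 kcal/mol at M06-2X/def2-TZVP and 37.7 kcal/mol at ωB97X-D/def2-TZVP.

Now for the two sides of the reaction, as separate molecules. You begin with a reaction energy in electronic energy between the separate, relaxed molecules of the two sides at B3LYP-D3(BJ)/def2-SVP in the gas phase that comes to -4.4 kcal/mol. Next comes a reaction energy in electronic energy between the separate, relaxed molecules of the two sides at B3LYP-D3(BJ)/def2-TZVP//B3LYP-D3(BJ)/def2-SVP in the gas phase that comes to -10.9 kcal/mol. Then you have a reaction energy in electronic energy between the separate, relaxed molecules of the two sides at M06-2X/def2-TZVP//B3LYP-D3(BJ)/def2-SVP in the gas phase that comes to -4.7 kcal/mol, and beside it a reaction energy in electronic energy between the separate, relaxed molecules of the two sides at ωB97X-D/def2-TZVP//B3LYP-D3(BJ)/def2-SVP in the gas phase that comes to -7.3 kcal/mol.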